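Here is the problem as it is set. You are given the step `C[O:1][C@:9](C)(N)[CH2:2][OH:8]>>C[O:1][CH2:2][C@:9](C)(N)[OH:8]`, in which a methoxy oxygen and a hydroxyl oxygen on two neighbouring carbons change places. How high is the barrier, and which of the two bonds at C9, the one to O1 or the one to O8, is further along at the transition state? On the convention of the answer: the level is B3LYP-D3/TZVP in the gas phase and the energies are given in electronic energy, unless something else is named; a barrier is counted from the reactant as the data set optimised it on its own. Bond orders and charges are ours, at B3LYP-D3(BJ)/def2-SVP on the geometries of the RGD1 data set; the energies are that set's own, at B3LYP-D3/TZVP; the set assigned the saddle point to this reaction with a trained classifier, and it reports no path followed from it at a DFT level.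

Now the solution, and you begin with the drawings. In the reactant `C[O:1][C@:9](C)(N)[CH2:2][OH:8]` the methoxy oxygen O1 is bonded to C9, the carbon that also bears a methyl group and an amino group, and the hydroxyl oxygen O8 is bonded to the methylene carbon C2. In the product `C[O:1][CH2:2][C@:9](C)(N)[OH:8]` you find O1 on C2 and O8 on C9. Which bonds change? C9-O1 breaks and C2-O8 breaks. C9-O8 forms and C2-O1 forms. The carbon-carbon bond between C2 and C9 stands in both drawings. What kind of transition state is that? The four reacting atoms, two carbons and two oxygens, form a ring of four.

What would you say about the barrier without a computer? The forecaster reasoned that such a four-centre exchange should be costly, because two carbon-oxygen bonds would have to stretch at once. It reasoned that positive character would build on C9 and that the amino group would donate into it, so that this part of the exchange should be the easier one. The forecaster thought that the methylene carbon would get no such help and that the cost should sit there. The barrier was expected to be high, though under what an exchange on a bare hydrocarbon would demand.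

For this case the calculation gives a barrier in electronic energy at B3LYP-D3/TZVP in the gas phase (above the reactant as the data set optimised it on its own) that comes to 62.3 kcal/mol. On the height of the barrier: the blind forecast of 62.0 kcal/mol for the barrier in electronic energy at B3LYP-D3/TZVP in the gas phase (above the reactant as the data set optimised it on its own) lies 0.3 kcal/mol under the calculated value and counts as a hit. How do the two sides compare? The calculation gives a reaction energy in electronic energy at B3LYP-D3/TZVP in the gas phase (between the molecules of the two sides, each as the data set optimised it on its own) that comes to -3.8 kcal/mol. For the way back it gives a reverse barrier in electronic energy at B3LYP-D3/TZVP in the gas phase (above the product as the data set optimised it on its own) that comes to 66.1 kcal/mol.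

Next, the two forming bonds at the saddle point. The forecaster expected both to be long and roughly alike. It reasoned that the bond forming at the amine-bearing carbon should be slightly the shorter of the two. The calculated geometry shows 2.21 Å for C9-O8 and 1.87 Å for C2-O1 and 2.20 Å for C9-O1 and 1.94 Å for C2-O8 at the transition state. The guess that C9-O8 would be the shorter of the two forming bonds did not hold, and their lengths lie further apart than forecast. On C9-O8: the forecast of 1.98 Å for C9-O8 is 0.23 Å shorter than the calculated value. On C2-O1: the forecast of 2.05 Å for C2-O1 is 0.18 Å longer than the calculated value.

How far has each bond at C9 come? You need a yardstick for that: the bond orders are of Wiberg's kind, in the IAO basis and the charges are IAO charges, at B3LYP-D3(BJ)/def2-SVP on the data set's geometries. At C9 the calculation gives a C9-O1 bond order of 0.17 at the transition state and a C9-O8 bond order of 0.16. Counted as shares of the change, C9-O1 stands at 85% of its change in bond order, and C9-O8 stands at 15% of its change in bond order. Where does the charge sit in this ring? The calculation puts a charge of 0.34 e on C9 and a charge of -0.77 e on O8. And over the whole ring, the four forming and breaking bonds have made 50% of their change in bond order on average.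

The answer: a barrier of 62.3 kcal/mol in electronic energy at B3LYP-D3/TZVP in the gas phase (above the reactant as the data set optimised it on its own); C9-O1 further along than C9-O8 at the transition state.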